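`C[C:2]#[N+:7][O-:3].COC[CH:8]=[CH2:4]`

Let us start with the ring on the board, the ring of five atoms in which everything happens: C2, N7 and O3 from one partner, C4 and C8 from the other. The first partner is `C[C:2]#[N+:7][O-:3]`, a chain in which the methyl-bearing carbon C2 is triply bonded to the positively charged N7, and N7 carries the negatively charged O3. The second partner is `COC[CH:8]=[CH2:4]`, an alkene whose methylene end is C4 and whose inner carbon C8 holds the methoxymethyl group. We want to arrive at `COC[C@@H:8]1[C:2](C)=[N:7][O:3][CH2:4]1`.

What has to happen can be read directly from the drawings. C2-C8 forms, and that puts the methoxymethyl group next to the methyl-bearing carbon in the product. O3-C4 forms, and this joins the oxygen end to the methylene carbon. Inside the first partner the triple bond C2-N7 drops to a double bond. In the alkene C8-C4 drops to a single bond. Both formal charges are gone in the product, and C8 has become a stereocentre.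

Now the questions we write in the corner of the board. How do the two new bonds change along the path, in how many stages? Where on that path does the transition state lie? How high is the climb?

We need two conventions to walk along the path. For anything we say on bond character, the bond orders are of Wiberg's kind, in the IAO basis. For the heights, energies are given in electronic energy at B3LYP-D3(BJ)/def2-SVP in the gas phase, unless something else is named, and a barrier is counted from the complex of the two partners.

We begin at the reactant end and look at the two gaps across which the new bonds must close, carbon to carbon and oxygen to carbon. In the calculation, at 3% of the stretch of the path in which the bonds change the electronic energy at B3LYP-D3(BJ)/def2-SVP in the gas phase is 10.6 kcal/mol above the complex of the two partners, with C2-C8 at 2.62 Å (bond order 0.05), O3-C4 at 2.54 Å (0.06).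

Next we ask for the top of the profile. The computed path places it plainly: the transition state comes at 36% of the stretch of the path in which the bonds change. There the saddle point stands at a 17.6 kcal/mol barrier in electronic energy above the complex of the two partners at B3LYP-D3(BJ)/def2-SVP in the gas phase. A single-point energy on the same geometry yields a 20.0 kcal/mol barrier in electronic energy above the complex of the two partners at ωB97M-V/def2-TZVP//B3LYP-D3(BJ)/def2-SVP in the gas phase. As for its character, judged by how far the bond changes have come, the transition state is early.

Then the question of the stages. Here along the path the bonds change in one stage. For each of the two new bonds we can also mark the midpoint of its own change: C2-C8 reaches half of its change at 49% of the stretch of the path in which the bonds change, and O3-C4 reaches half of its change at 55% of that stretch.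

Beyond those two marks we move on toward the product end and look again at the same two contacts, which by now close the five-membered heterocycle of the product. What do the lengths and bond orders say there, and where does the energy stand relative to our zero? On the product side of the path, at 74% of the stretch of the path in which the bonds change the electronic energy at B3LYP-D3(BJ)/def2-SVP in the gas phase is 2.6 kcal/mol below the complex of the two partners, with C2-C8 at 1.77 Å (bond order 0.81), O3-C4 at 1.91 Å (0.68).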